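`C[CH2:1][CH:9]1C[C:8]1(N)[C:7](N)=[CH2:4]`

C4-H1 has to form, and C1-H1 and C8-C9 have to break, in the reaction `C[CH2:1][CH:9]1C[C:8]1(N)[C:7](N)=[CH2:4]>>C/[CH:1]=[CH:9]\C/[C:8](N)=[C:7](/N)[CH3:4]`. H1 passes from C1 to C4.

What does the reactant hold? Its three-membered ring is made of C8, C9 and one unlabelled methylene carbon. C9 carries an ethyl group, and the methylene carbon of that group is C1, which bears H1. C8 carries an amino group and C7. C7 carries another amino group and is doubly bonded to the methylene end C4.

How are the two carbons that share H1 linked? C1 reaches C4 through C9, C8 and C7, and H1 closes the loop. At the transition state the reacting atoms form a ring of six atoms: H1, C1, C9, C8, C7 and C4.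

What must happen to the remaining bonds? With C8-C9 broken, the three-membered ring is open. C9-C1 rises to a double bond, C8-C7 rises to a double bond, and C4-C7 drops to a single bond. C4 becomes a methyl group. The open chain of the product runs from that methyl group through C7, C8, the old ring methylene, C9 and C1 to the methyl group that was part of the ethyl group.

Now to the path itself. What follows is electronic energy at B3LYP-D3(BJ)/def2-SVP in the gas phase wherever nothing else is named, with each barrier counted from the minimum at the reactant end of the path. For each changing bond there are two things to read, its length and its bond order, and the bond orders are of Wiberg's kind, in the IAO basis.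

Where do the atoms stand on the climb? The three bonds to look at are C4-H1, C1-H1 and C8-C9. At 25% of the stretch of the path in which the bonds change the electronic energy at B3LYP-D3(BJ)/def2-SVP in the gas phase is 22.4 kcal/mol above the minimum at the reactant end of the path, with C4-H1 at 2.05 Å (bond order 0.06), C1-H1 at 1.11 Å (0.88), C8-C9 at 1.86 Å (0.69).

How high is the top of the path? The reaction has to cross a barrier in electronic energy above the minimum at the reactant end of the path at B3LYP-D3(BJ)/def2-SVP in the gas phase that comes to 33.8 kcal/mol. Beside it stands a barrier in electronic energy above the minimum at the reactant end of the path at ωB97M-V/def2-TZVP//B3LYP-D3(BJ)/def2-SVP in the gas phase that comes to 41.7 kcal/mol.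

Where does the transition state lie? The transition state lies at 62% of the stretch of the path in which the bonds change. Judged by how far the bond changes have come, the transition state is central.

Do the bonds change together or one after the other? Along the path the bonds change in one stage. Each of the three bonds has its own mark on the stretch. C8-C9 is half changed at 53% of the stretch of the path in which the bonds change; C1-H1 is half changed at 65% of that stretch; C4-H1 is half changed at 66% of that stretch. The transition state itself can be asked the same question, one pair of bonds at a time. C8-C9 is further along than C1-H1 at the transition state. C1-H1 and C4-H1 are about equally far along at the transition state.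

How do the three bonds stand on the far side of the transition state? The same lengths and bond orders can be read once more, at a point close to where the stretch closes. At 99% of the stretch of the path in which the bonds change the electronic energy at B3LYP-D3(BJ)/def2-SVP in the gas phase is 9.2 kcal/mol above the minimum at the reactant end of the path, with C4-H1 at 1.10 Å (bond order 0.90), C1-H1 at 2.05 Å (0.04), C8-C9 at 2.23 Å (0.07). The point at 99% of that stretch is not the path's end: its energy stands 15.0 kcal/mol above the minimum at the product end of the path. The whole step comes to a reaction energy of -5.8 kcal/mol in electronic energy between the minima at the two ends of the path at B3LYP-D3(BJ)/def2-SVP in the gas phase.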